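`COC[N:7]=[N+:2]=[N-:1].CN(C)[CH:6]=[CH2:5]`

Two bonds have to be made: N7-C6 forms and N1-C5 forms. None is broken outright. The partners are the azide `COC[N:7]=[N+:2]=[N-:1]`, whose three nitrogen atoms N7, N2 and N1 stand in a row, and the alkene `CN(C)[CH:6]=[CH2:5]`, in which C6 carries the dimethylamino group and C5 is the methylene end. In the drawn structures C6-C5 and N7-N2 each drop to a single bond, and the product `COC[N:7]1[N:2]=[N:1][CH2:5][C@@H:6]1N(C)C` holds N7, N2, N1, C5 and C6 in one ring, with the methoxymethyl group still on N7. At the saddle point the reacting atoms form a ring of five atoms. The saddle point and the minima on both sides were optimised at B3LYP-D3(BJ)/def2-SVP in the gas phase; every other level named below is a single point on those structures. How high is the barrier of this step, and how much does the number depend on the level that is asked? A convention comes before any energy: what follows is electronic energy at B3LYP-D3(BJ)/def2-SVP in the gas phase wherever nothing else is named, with each barrier counted from the separated molecules.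

The shifts are taken before the barriers themselves, beginning with the partner of the geometry's own level: set against B3LYP-D3(BJ)/def2-SVP, B3LYP/def2-SVP//B3LYP-D3(BJ)/def2-SVP raises the barrier, counted from the separated molecules, by 7.7 kcal/mol, both in electronic energy in the gas phase. With the other basis set, set against B3LYP-D3(BJ)/def2-SVP, B3LYP-D3(BJ)/6-31G(d)//B3LYP-D3(BJ)/def2-SVP lowers the barrier, counted from the separated molecules, by 2.2 kcal/mol, both in electronic energy in the gas phase. Next in the order of names, set against B3LYP-D3(BJ)/def2-SVP, M06-2X/def2-TZVP//B3LYP-D3(BJ)/def2-SVP raises the barrier, counted from the separated molecules, by 10.1 kcal/mol, both in electronic energy in the gas phase. For the remaining two levels, set against B3LYP-D3(BJ)/def2-SVP, ωB97M-V/def2-TZVP//B3LYP-D3(BJ)/def2-SVP raises the barrier, counted from the separated molecules, by 7.7 kcal/mol, both in electronic energy in the gas phase. Finally, set against B3LYP-D3(BJ)/def2-SVP, ωB97X-D/def2-SVP//B3LYP-D3(BJ)/def2-SVP raises the barrier, counted from the separated molecules, by 4.5 kcal/mol, both in electronic energy in the gas phase.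

What do the barriers themselves come to? The calculation finds that, with the saddle point and the minima on both sides kept as optimised at B3LYP-D3(BJ)/def2-SVP, the barrier in electronic energy above the separated molecules in the gas phase comes to 6.9 kcal/mol at B3LYP-D3(BJ)/def2-SVP, 14.6 kcal/mol at B3LYP/def2-SVP, 4.7 kcal/mol at B3LYP-D3(BJ)/6-31G(d), 17.0 kcal/mol at M06-2X/def2-TZVP, 14.7 kcal/mol at ωB97M-V/def2-TZVP and 11.4 kcal/mol at ωB97X-D/def2-SVP.

What is left is the energy of the ring product against the two separate reactants. The geometry's own level yields a reaction energy in electronic energy between the separate, relaxed molecules of the two sides at B3LYP-D3(BJ)/def2-SVP in the gas phase that comes to -27.5 kcal/mol. Its partner has a reaction energy in electronic energy between the separate, relaxed molecules of the two sides at B3LYP/def2-SVP//B3LYP-D3(BJ)/def2-SVP in the gas phase that comes to -18.8 kcal/mol. The other basis set leads to a reaction energy in electronic energy between the separate, relaxed molecules of the two sides at B3LYP-D3(BJ)/6-31G(d)//B3LYP-D3(BJ)/def2-SVP in the gas phase that comes to -30.0 kcal/mol. Then comes a reaction energy in electronic energy between the separate, relaxed molecules of the two sides at M06-2X/def2-TZVP//B3LYP-D3(BJ)/def2-SVP in the gas phase that comes to -26.9 kcal/mol. The fifth entry is a reaction energy in electronic energy between the separate, relaxed molecules of the two sides at ωB97M-V/def2-TZVP//B3LYP-D3(BJ)/def2-SVP in the gas phase that comes to -30.1 kcal/mol. The series closes with a reaction energy in electronic energy between the separate, relaxed molecules of the two sides at ωB97X-D/def2-SVP//B3LYP-D3(BJ)/def2-SVP in the gas phase that comes to -34.8 kcal/mol.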